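`NC(=O)[CH2:8]/[CH:5]=[CH:7]\[CH:9]=[CH:2]/[CH:11]=[CH2:10]>>NC(=O)/[CH:8]=[CH:5]/[CH:7]=[CH:9]\[CH:2]=[CH:11]/[CH3:10]`

`c1coc([CH2:8]/[CH:5]=[CH:7]\[CH:9]=[CH:2]/[CH:11]=[CH2:10])n1>>c1coc(/[CH:8]=[CH:5]/[CH:7]=[CH:9]\[CH:2]=[CH:11]/[CH3:10])n1`

Each of the two reactions drawn here, read from left to right, is a [1,7]-sigmatropic hydrogen shift.

The single change between the two structures is the group on C8: the carbamoyl member carries a primary amide group there, bound through its carbonyl carbon, and the oxazol-2-yl member carries a five-membered ring of three carbons, one nitrogen and one oxygen, bound through the ring carbon that lies between nitrogen and oxygen. The rest of the two reactants is identical. Each is an open chain of seven carbons, running C8, C5, C7, C9, C2, C11, C10. C8 is a saturated carbon bearing the group, H8 and a second hydrogen; the other six carbons form a conjugated triene with double bonds C5-C7, C9-C2 and C11-C10, and C10 is its methylene end. In both reactions the H8-C8 bond breaks and the H8-C10 bond forms, at opposite ends of the chain. C8-C5, C7-C9 and C2-C11 each rise to a double bond; C5-C7, C9-C2 and C11-C10 each drop to a single bond. The changed group sits directly on a reacting atom, C8, which loses a bond to hydrogen. Each product is again a conjugated triene, now ending in a methyl group at C10, with the group on C8, a double-bond carbon with one hydrogen.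

Gaps of 1.0 kcal/mol or less are left uncalled; a barrier means, for both members, the height above the reactant at its lowest located minimum; the geometries come from B3LYP-D3(BJ)/def2-SVP for both kinds of energy, the harmonic frequencies from the same level; the level and the medium stay the same throughout: B3LYP-D3(BJ)/def2-SVP, in the gas phase; for the free energies every molecule counts as an ideal gas at 1 atm and 298.15 K. The carbamoyl member comes to a barrier of 18.9 kcal/mol in electronic energy, the oxazol-2-yl member to one of 17.1 kcal/mol; the gap is 1.8 kcal/mol, and the lower barrier is the oxazol-2-yl member's. The carbamoyl member's barrier stands at 18.1 kcal/mol and the oxazol-2-yl member's at 16.4 kcal/mol in free energy, a gap of 1.7 kcal/mol with the oxazol-2-yl member as the lower. From electronic energy to free energy the carbamoyl member's barrier moves by -0.8 kcal/mol and the oxazol-2-yl member's by -0.7 kcal/mol; the gap between the two, counted as the oxazol-2-yl member's barrier less the carbamoyl member's, changes from -1.8 kcal/mol to -1.7 kcal/mol, by 0.1 kcal/mol. For the 164 pairs counted in this class, which 66 reactions make up, a single barrier moves by a median of 0.7 kcal/mol, the gap of a pair by a median of 0.3 kcal/mol, signs left aside; eight of ten gaps stay within 0.7 kcal/mol; the order that is called in electronic energy, in 102 pairs, stands in free energy in 79, is turned round in none and is too close to call in 23; the count takes in this pair too. Turning to a further pair of the class, the gap in electronic energy carries over to free energy as it is, within 0.7 kcal/mol in eight cases of ten; against a gap's 0.3 kcal/mol, a barrier's own median move is 0.7 kcal/mol: twice as much or more; what is counted is what the change of the kind of energy does to a pair's gap, not the error of the harmonic treatment. With 0.1 kcal/mol, the move of this pair's gap lies within the allowance of 0.7 kcal/mol; the pair's order holds: the oxazol-2-yl member has the lower barrier in electronic energy and in free energy.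

How often such an estimate holds was counted on some computed cases of the class; for further cases it may hold less often.

Outside that comparison, on the same geometries, the more reliable ωB97M-V/def2-TZVP gives electronic barriers of 25.7 kcal/mol for the carbamoyl member and 24.4 kcal/mol for the oxazol-2-yl member.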